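On seeing `C(=O)(O)[C@H](CCN(C[C@@H]1[C@H]([C@@H](O)[C@@H](O1)n1cnc2c1ncnc2N)O)[C@H](C)[C:6]#[CH:9])N.C1CC(CCC1)[N:3]=[N+:2]=[N-:5]>>[n:5]1[cH:9][c:6]([n:3](C2CCCCC2)[n:2]1)[C@@H](C)N(C[C@@H]1[C@H]([C@@H](O)[C@@H](O1)n1c2c(c(ncn2)N)nc1)O)CC[C@H](N)C(O)=O`, the forecaster thought of two partners that would both have to bend. The forecaster was given the drawings, the changing bonds, the method and the questions, but no number. The drawing shows a cycloaddition of an azide to a terminal alkyne that gives the 1,5-triazole.

What can the drawing tell a sceptic? C9 is the terminal alkyne carbon and carries the hydrogen. C6 carries the branched carbon with its methyl group and its tertiary amine. N3 carries the cyclohexyl ring, N2 is the central azide nitrogen, and N5 is the terminal one. The bonds that must form are C9-N5 and C6-N3, and the product holds a triazole ring.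

What would fix the height of the barrier? The forecaster reasoned that distortion of both partners would supply the bulk of it. The forecaster judged the alkyne unactivated. It reasoned that the branched carbon would exert a mild inductive pull and offer no real conjugation. The forecaster argued that this pairing would bring the cyclohexyl group close to the branched carbon on C6 and add repulsion. It reasoned that contacts between the partners in the reactant would raise the apparent barrier further. The forecaster concluded with one figure for the barrier.

What of the distances at the transition state? The forecaster expected C6-N3 to be the longer, because the two large groups would resist approaching each other. It expected C9-N5 to be the shorter, because the open terminal carbon C9 could approach N5 more closely. The forecaster concluded with a figure for each.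

What does the barrier come to? The origin of the structures and energies is the neural network potential OrbMol v2. The potential approximates ωB97M-V with def2-TZVPD. Geometries and energies both carry a correction from a small network taught on like steps at the potential's target DFT level. Numbers mean gas-phase electronic energy, measured from the complex of both partners. For this step the calculation arrives at a 25.9 kcal/mol barrier; the blind forecast of 25.0 kcal/mol for the barrier proved 0.9 kcal/mol too low. The start is one located arrangement of the partners, in one conformer, which need not be the lowest.

What is the balance between the two sides? The step comes with an energy change of -68.0 kcal/mol from start to end of the path.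

Next, how far have the bonds changed in the picture at the transition state? Wiberg bond orders and charges were computed with GFN2-xTB. The forming bonds appear as C9-N5 with a bond order of 0.32 at the saddle and C6-N3 with a bond order of 0.26. Beside them stand C9-C6 with a bond order of 2.55, N3-N2 with a bond order of 1.47 and N2-N5 with a bond order of 2.05.

One further reference helps with the distances: what do the new bonds measure in the product? The ring has C9-N5 measuring 1.35 Å in the path's last minimum and a C6-N3 distance of 1.36 Å at the product end.

Now the terminal atoms C9 and N5 at the saddle. The optimised structure shows C9-N5 of length 2.07 Å in the transition structure; the forecast of 2.08 Å for C9-N5 came out 0.01 Å too long. On the substituted side, the same structure shows C6-N3 of length 2.19 Å in the transition structure; the guess of 2.25 Å for C6-N3 was 0.06 Å too long.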